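The forecaster thought at once of a saturated carbon wandering across a three-carbon frame. The drawn change is `C/[CH:6]=[C:1](/N)[C:4](=O)[CH2:2]N>>C[CH:6]([C:1](N)=[C:4]=O)[CH2:2]N`. In `C/[CH:6]=[C:1](/N)[C:4](=O)[CH2:2]N` the aminomethyl carbon C2 is bonded to the carbonyl carbon C4, and C4 is joined through C1 to the alkene carbon C6. In `C[CH:6]([CH2:2]N)[C:1](N)=[C:4]=O` C2 sits on C6. So C2-C4 breaks and C2-C6 forms, and the reacting atoms C2, C4, C1 and C6 close a ring of four atoms at the transition state.

What would somebody conclude from that alone? The forecaster reasoned that a migrating alkyl carbon has only one orbital to share between the bond it leaves and the bond it makes. It reasoned that the tight ring would make such a shift costly. The forecaster judged that the amino group on C1 should stabilise the conjugated starting material and should thereby add to the climb. The amino group on C2 was expected to bring limited relief in the absence of a solvent. The forecaster concluded that the barrier should fall in the range it associated with forbidden alkyl migrations. The forecaster assumed that the product would lie above the reactant, since the conjugation of the enamine would be lost. It inferred that the transition state should be late. Both partial bonds were expected to be stretched, with the breaking bond expected to be the longer of the two.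

What has to be known before anything else? The geometry of the saddle point, bond by bond. The departing bond starts with C2-C4 measuring 1.53 Å at the reactant end of the path, and the optimised saddle point has C2-C4 measuring 2.29 Å at the transition state. On this distance, the forecast of 2.30 Å for C2-C4 was 0.01 Å too long, which counts as a hit. Where does the migrating carbon stand relative to its destination? The same structure shows C2-C6 measuring 2.43 Å, against C2-C6 measuring 1.54 Å at the product end of the path. The blind forecast of 2.15 Å for C2-C6 at the transition state was 0.28 Å too short. The guess that the breaking bond would be the longer of the two does not hold.

Distances say where the atoms are; how much bonding is left is a separate question. A word on definitions is needed: the bond orders are of Wiberg's kind, in the IAO basis and the charges are IAO charges, at B3LYP-D3(BJ)/def2-SVP. The saddle point carries a C2-C4 bond order of 0.33 at the transition state and a C2-C6 bond order of 0.32. The frame between the two termini has a C4-C1 bond order of 1.40 and a C1-C6 bond order of 1.23. How far along its own change is each of the two bonds to C2? In the calculation, C2-C4 has made 66% of its change in bond order, while C2-C6 has made 32% of its change in bond order. Put on one scale, on average the two forming and breaking bonds stand at 49% of their change in bond order. As to where the saddle point lies on the path, the blind forecast that the transition state would be late does not hold: this is a central transition state.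

Does C2 take up charge while it is between its two partners? The analysis assigns a charge of -0.16 e on C2 at the reactant end of the path and a charge of -0.21 e on C2 at the transition state.

Only now does the height matter, and a height needs a convention: energies are given in electronic energy at ωB97M-V/def2-TZVP//B3LYP-D3(BJ)/def2-SVP in the gas phase, unless something else is named, and a barrier is counted from the minimum at the reactant end of the path. What separates the two ends? The computed path has a reaction energy of 13.3 kcal/mol in electronic energy between the minima at the two ends of the path at ωB97M-V/def2-TZVP//B3LYP-D3(BJ)/def2-SVP in the gas phase. How much does the choice of functional matter for the climb? The geometry level itself yields a barrier of 80.1 kcal/mol in electronic energy above the minimum at the reactant end of the path at B3LYP-D3(BJ)/def2-SVP in the gas phase. A second functional on the same geometries brings a barrier of 87.1 kcal/mol in electronic energy above the minimum at the reactant end of the path at M06-2X/def2-TZVP//B3LYP-D3(BJ)/def2-SVP in the gas phase. The reference value is a barrier of 87.0 kcal/mol in electronic energy above the minimum at the reactant end of the path at ωB97M-V/def2-TZVP//B3LYP-D3(BJ)/def2-SVP in the gas phase. For the height, the blind forecast of 54.0 kcal/mol for the barrier in electronic energy above the minimum at the reactant end of the path at ωB97M-V/def2-TZVP//B3LYP-D3(BJ)/def2-SVP in the gas phase was 33.0 kcal/mol too low.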